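Bonds made and broken in `C=[CH:7][CH:3](N)[NH:5]/[N:1]=[CH:6]/C>>C=[CH:7][C@H:6](C)/[N:1]=[NH+:5]/[CH-:3]N`: C6-C7 forms and C3-C7 breaks. C6-N1 drops to a single bond. Going through the reactant atom by atom: C3 carries the amino group, the vinyl group through C7, and N5. N5 is bonded to N1, and N1 is double-bonded to C6, which carries the methyl group. In the product C6 holds the methyl group, the vinyl group and N1, so the vinyl group has moved from C3 to C6 along the chain. The two nitrogens are drawn double-bonded there, with a positive formal charge on N5 and a negative one on C3, which keeps its amino group.

The saddle point and the minima on both sides were optimised at B3LYP-D3(BJ)/def2-SVP. Every other level here is a single point on those geometries. Open questions: how high is the barrier for this shift of the vinyl group, what is the reaction energy, and how far do those two numbers differ from level to level?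

Energies are given in electronic energy at B3LYP-D3(BJ)/def2-SVP in the gas phase, unless something else is named, and a barrier is counted from the minimum at the reactant end of the path. For this shift the calculation finds a barrier of 69.2 kcal/mol in electronic energy above the minimum at the reactant end of the path at B3LYP-D3(BJ)/def2-SVP in the gas phase. The step comes with a 22.7 kcal/mol reaction energy in electronic energy between the minima at the two ends of the path at B3LYP-D3(BJ)/def2-SVP in the gas phase.

Next in line keeps the basis set and leaves out the dispersion term. What does that do to the two numbers? On those geometries the calculation gives a barrier of 72.0 kcal/mol in electronic energy above the minimum at the reactant end of the path at B3LYP/def2-SVP//B3LYP-D3(BJ)/def2-SVP in the gas phase. The step then carries a 23.2 kcal/mol reaction energy in electronic energy between the minima at the two ends of the path at B3LYP/def2-SVP//B3LYP-D3(BJ)/def2-SVP in the gas phase. At B3LYP-D3(BJ)/def2-SVP, in electronic energy, the D3(BJ) dispersion term lowers the barrier, counted from the minimum at the reactant end of the path, by 2.8 kcal/mol.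

Now functional and basis set both change, in one move, to M06-2X/def2-TZVP. How far away does that put the barrier? On the same geometries the result is a barrier of 72.8 kcal/mol in electronic energy above the minimum at the reactant end of the path at M06-2X/def2-TZVP//B3LYP-D3(BJ)/def2-SVP in the gas phase. For the two ends of the path it has a 25.4 kcal/mol reaction energy in electronic energy between the minima at the two ends of the path at M06-2X/def2-TZVP//B3LYP-D3(BJ)/def2-SVP in the gas phase. Going from B3LYP-D3(BJ)/def2-SVP to M06-2X/def2-TZVP//B3LYP-D3(BJ)/def2-SVP, in electronic energy in the gas phase, raises the barrier, counted from the minimum at the reactant end of the path, by 3.7 kcal/mol.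

Then the remaining functional, on the triple-zeta basis set again: ωB97M-V/def2-TZVP. What are the two numbers there? The calculation arrives at a barrier of 72.9 kcal/mol in electronic energy above the minimum at the reactant end of the path at ωB97M-V/def2-TZVP//B3LYP-D3(BJ)/def2-SVP in the gas phase. The step comes with a 26.2 kcal/mol reaction energy in electronic energy between the minima at the two ends of the path at ωB97M-V/def2-TZVP//B3LYP-D3(BJ)/def2-SVP in the gas phase. Going from B3LYP-D3(BJ)/def2-SVP to ωB97M-V/def2-TZVP//B3LYP-D3(BJ)/def2-SVP, in electronic energy in the gas phase, raises the barrier, counted from the minimum at the reactant end of the path, by 3.8 kcal/mol.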